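What happens to the atoms in this step, and what barrier does the calculation give for it?

Start with what sits on the reacting atoms in the reaction as drawn: `CC(C)[CH2:3][C:1](=[O:2])[N-:4][N+:8](C)(C)C>>CC(C)[CH2:3][N:4]=[C:1]=[O:2].C[N:8](C)C`. The step drawn here, read from left to right, is a Curtius-type rearrangement of an N-acyl aminimide, the carbon group passing from the acyl carbon to nitrogen as the tertiary amine leaves. The reactant, `CC(C)[CH2:3][C:1](=[O:2])[N-:4][N+:8](C)(C)C`, is one neutral molecule holding two opposite formal charges on neighbouring atoms: N4 bears the negative charge and N8 the positive one. Besides N4, N8 carries three methyl groups. N4 has only two bonded neighbours, C1 and N8. C1 is the acyl carbon: it bears O2 through a double bond, N4 through a single bond, and the methylene carbon C3. C3 in turn carries an isopropyl group.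

In the step, C3-C1 breaks and C3-N4 forms. N4-N8 breaks as well, and N8 departs with its three methyl groups as neutral trimethylamine, `CN(C)C`. The other product is the isocyanate `CC(C)[CH2:3][N:4]=[C:1]=[O:2]`. New in it are the C3-N4 bond and the double bond C1-N4. N4 now bears C3 and no charge, while C1 bears only N4 and O2.

Counted from the reactant at its lowest located minimum: electronic energies, gas phase, geometries from B3LYP-D3(BJ)/def2-SVP throughout. 30.9 kcal/mol at B3LYP/def2-SVP, 32.5 kcal/mol at B3LYP-D3(BJ)/def2-SVP: this step's barrier moves by +1.6 kcal/mol between the two. Computed alike, 33 steps of its class show a median move of +1.9 kcal/mol; eight of ten of those steps lie between +1.3 kcal/mol and +2.1 kcal/mol: this step lies inside that span. For a next step of this class computed alike, add the class's median to its barrier at B3LYP/def2-SVP and allow 0.6 kcal/mol either way for the barrier at B3LYP-D3(BJ)/def2-SVP: eight of ten or more of the counted steps lay inside. This step itself: 30.9 kcal/mol at B3LYP/def2-SVP against 32.5 kcal/mol at B3LYP-D3(BJ)/def2-SVP, 1.6 kcal/mol apart; with the median added 32.8 kcal/mol, 0.3 kcal/mol apart: within the allowance. The 33 steps counted include this step.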